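`[CH:2]#[N+:3][O-:8].FC(F)(F)Oc1ccc([C:7]#[N:9])cc1`

Read off the structures, the reacting carbon C2 bears a lone hydrogen and the reacting carbon C7 bears a benzene ring: `[CH:2]#[N+:3][O-:8].FC(F)(F)Oc1ccc([C:7]#[N:9])cc1>>FC(F)(F)Oc1ccc(-[c:7]2[o:8][n:3][cH:2][n:9]2)cc1`. The step drawn here, read from left to right, is a 1,3-dipolar cycloaddition of a nitrile oxide to a nitrile.

Take the left-hand molecule, `[CH:2]#[N+:3][O-:8]`, atom by atom. C2 carries one hydrogen and is joined to N3 by a triple bond. N3 holds the formal positive charge, and O8, bonded to N3, holds the formal negative charge. The second molecule, `[N:9]#[C:7]c1ccc(OC(F)(F)F)cc1`, is a benzonitrile. Its cyano group consists of C7 and N9, joined by a triple bond, and C7 is attached directly to the benzene ring. N9 is the open end of the cyano group, with nothing attached beyond C7. Across the ring from the cyano group, at the para carbon, stands a trifluoromethoxy group, attached through its oxygen.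

Two new bonds join these molecules. C2-N9 forms between the hydrogen-bearing carbon of the nitrile oxide and the nitrogen of the cyano group. O8-C7 forms between the oxygen of the nitrile oxide and the carbon of the cyano group that carries the benzene ring. At the saddle point the reacting atoms C2, N3, O8, C7 and N9 form a ring of five atoms. C2-N3 drops to a double bond, and N9-C7 drops to a double bond. The product has a new five-membered oxadiazole ring made up of O8, N3, C2, N9 and C7. In it C2 bears its hydrogen, C7 bears the benzene ring with the trifluoromethoxy group in place, and the formal charges on N3 and O8 are gone.

Geometries from B3LYP-D3(BJ)/def2-SVP; on them electronic energies in the gas phase, barriers from the separated molecules. This step's barrier is 11.8 kcal/mol at B3LYP-D3(BJ)/def2-SVP and 14.1 kcal/mol at B3LYP-D3(BJ)/def2-TZVP: it moves by +2.3 kcal/mol. That move has a median of +2.8 kcal/mol in its class (32 steps computed alike) and runs from +1.9 kcal/mol to +3.6 kcal/mol in eight of ten: this step lies inside that span. What to allow for on a next step of this class computed alike: 0.9 kcal/mol around the barrier at B3LYP-D3(BJ)/def2-SVP with the class's median added, as in eight of ten or more of these steps. This step's own sum, 14.6 kcal/mol, misses its barrier at B3LYP-D3(BJ)/def2-TZVP by 0.5 kcal/mol: within the allowance; without the median added the miss is 2.3 kcal/mol; this step is one of the 32 steps counted.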